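The first drawing, `c1c2ccccc2nc(c1)N1CC([O:6][c:4]2[c:1]([n:3]ccn2)-[c:8]2[c:5]3c(cc[cH:2]2)nccc3)C1`, case A, opens at a quinoline whose carbon beside the ring nitrogen carries the nitrogen of an azetidine. Across that azetidine, an ether oxygen, O6, leads to C4 of a pyrazine, and the neighbouring pyrazine carbon, C1, is bonded to C8 of a second quinoline, whose own nitrogen lies in the far ring of the fused pair. OrbMol v2 (a neural network potential) supplied both energies and geometries. The second drawing, `[CH3:9][c:12]1[c:14](-[c:10]2[c:16]([O:17]Cc3ncnn3C)nn3[c:15]2[cH:13]nnc3-c2ccccc2F)[cH:11]ccc1`, case B, opens at a triazole bearing a methyl group on nitrogen. A methylene bridge on that triazole reaches O17, and O17 is attached to C16 of a pyrazole. This pyrazole shares C15 and a nitrogen with a triazine, which carries a phenyl ring with fluorine beside its point of attachment. The remaining pyrazole carbon, C10, is bonded to C14 of a benzene ring. The step, each time, is the passage of two joined aromatic rings through one plane. In both drawings the axis runs from a carbon of a nitrogen-containing ring to a carbon of an all-carbon ring. They part at the rings themselves: in case A the nitrogen-containing ring is six-membered and the all-carbon ring is fused, whereas in case B the nitrogen-containing ring is five-membered and fused and the all-carbon ring stands alone.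

Around C1-C8 of case A, N3 is bare, C4 bears an ether oxygen, C2 bears a hydrogen and C5 belongs to a fused ring. Next to the axis of case B, C16 bears an ether oxygen, C15 belongs to a fused ring, C12 bears a methyl group and C11 bears a hydrogen. Which atoms meet on the way through, and how far does each axis turn? The measure is gas-phase electronic energy, from the starting form. The calculation yields a barrier of 6.9 kcal/mol for case A. One starting conformer of each molecule was followed. At the top of the barrier C4 of case A faces C2 and N3 faces C5. Where C4 of case A passes C2, O6···H2 closes to 1.97 Å at the top of the barrier. At the top of the barrier the twist about C1-C8 of case A comes to 1°; it is about 55° in the starting form and about 55° in the final form. End minus start of case A is 0.3 kcal/mol, too little to call one the lower. The potential imitates ωB97M-V in def2-TZVPD.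

Turning to the other drawing, the second axis makes a climb of 13.2 kcal/mol to the saddle point for case B. Going through the plane brings C12 of case B past C15 and C11 past C16. Here H9 belongs to the methyl group on C12, and H13 sits on the triazine carbon bonded to C15. At the top of the barrier, where C12 of case B meets C15, H9···H13 is down to 1.90 Å. The twist of one ring against the other of case B reads 0° at the top of the barrier, against about 65° in the starting form and about 60° in the final form. One saddle point was found for each molecule, and others may exist. C16-O17 of case B turns as well on the way. The step of case B ends 1.6 kcal/mol above its start.

Case A passes over a barrier 6.3 kcal/mol lower than that of case B. Away from the axis the drawings part ways as well, with an azetidine and a quinoline in one and a triazole and a fluorophenyl ring in the other. These are different molecules, so a gap in barrier need not come from the axis alone.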